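Which groups sit on or next to the reacting atoms? One molecule is `COC(=O)C[C:5]#[N+:8][S-:9]`. Its carbon C5 carries a methylene group, and that methylene carries a methyl ester group. C5 is joined by a triple bond to N8, and N8 is joined to the terminal sulfur S9. N8 bears a formal positive charge and S9 a formal negative charge, and neither of these two atoms carries a hydrogen.

What does the other molecule bring? It is `C/[CH:1]=[CH:6]/OC(F)(F)F`, an alkene with a double bond between C1 and C6, drawn trans. C1 carries a methyl group and one hydrogen. C6 carries one hydrogen and the oxygen of a trifluoromethoxy group, and the three fluorines stand on the carbon beyond that oxygen.

What do the two molecules give? The product as drawn is `COC(=O)C[C:5]1=[N:8][S:9][C@H:6](OC(F)(F)F)[C@H:1]1C`.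

The step drawn here, read from left to right, is a 1,3-dipolar cycloaddition of a nitrile sulfide to an alkene.

Which new bonds appear? C5-C1 forms between the carbon of the triple bond and the alkene carbon with the methyl group. S9-C6 forms between the terminal sulfur and the alkene carbon with the oxygen. Two bonds form, and none breaks outright.

Which bonds stay and change their order? C5-N8 drops from a triple to a double bond. C1-C6 drops to a single bond. The two formal charges are absent from the drawn product.

What is new in the product? It holds a five-membered ring of one sulfur, one nitrogen and three carbons, with the carbon-nitrogen double bond inside the ring. C5 now bears N8, C1 and the methylene with its ester group. S9 bears N8 and C6. C1 bears its methyl group and C6 its trifluoromethoxy group, and each of these two carbons keeps its hydrogen and is drawn as a stereocentre.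

Both barriers count from the separated molecules, at B3LYP-D3(BJ)/def2-SVP, with geometries and harmonic frequencies of that level, as ideal gases at 298.15 K and 1 atm each; in this class two molecules meet at the saddle point. A Gibbs free energy of activation adds to the electronic barrier the changes in zero-point energy, thermal enthalpy and, times minus the temperature, entropy. In electronic energy 2.9 kcal/mol, in free energy 18.7 kcal/mol: this reaction's correction comes to +15.8 kcal/mol. By itself the entropy term is +15.1 kcal/mol: two molecules that moved freely are one unit at the saddle point, and that motion is now vibration. In the 491 reactions counted for this class the median correction is +13.3 kcal/mol, four in five from +12.2 kcal/mol to +14.8 kcal/mol; here it lies over that range. For a further reaction of the class: its electronic barrier plus 13.3 kcal/mol, margin 1.5 kcal/mol: enough in at least four of five counted reactions. This reaction's own sum, 16.2 kcal/mol, misses the computed 18.7 kcal/mol by 2.5 kcal/mol: outside the margin.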